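Question: for the cycloaddition `Br[c:4]1[cH:7][cH:5]o[cH:1]1.C/[CH:9]=[CH:2]/C=[O+]\[B-](F)(F)F>>C[C@@H:9]1[C@H:1]2O[C@H:5]([CH:7]=[C:4]2Br)[C@H:2]1/C=[O+]\[B-](F)(F)F`, how high is the barrier, how long are the two forming bonds at the transition state, and where on the path does that transition state lie?

On seeing the structures, the forecaster thought of a ring-forming addition in which the bromine-bearing five-membered ring would act as the four-carbon component. The forecaster reasoned that the boron trifluoride group on the carbonyl oxygen should draw electron density out of the alkene of the other molecule. It reasoned that the alkene carbon bearing the methyl group would therefore be the end that attracts the incoming ring carbon. The forecaster pictured the ring carbon next to the bromine-bearing position as the end that would attack. From this one would expect C1-C9 to be the tighter of the two contacts at the saddle point, and C5-C2 was expected to remain an open contact there. The forecaster thought that the methyl group should stretch C1-C9 somewhat. On the energy, the forecaster argued that the five-membered ring should be reluctant to give up its cyclic stabilisation, but it reasoned that the boron group would make up for this. The forecaster concluded that the saddle point should come early on the path, with both carbon-carbon contacts expected to be long.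

Now the structures as drawn, and then the calculation. Partner A is `Br[c:4]1[cH:7][cH:5]o[cH:1]1`, which bears C1, C4, C5 and C7, and partner B is `C/[CH:9]=[CH:2]/C=[O+]\[B-](F)(F)F`, which bears C2 and C9. Two bonds form, C5-C2 and C1-C9, and they join the two carbons flanking the ring oxygen of partner A to the two alkene carbons of partner B. In the drawn product C7-C4 rises to a double bond. C5-C7 drops to a single bond, C4-C1 drops to a single bond, and C2-C9 drops to a single bond. The oxygen of partner A ends up as a bridge between C1 and C5 in the bicyclic product `C[C@H]1[C@H](/C=[O+]\[B-](F)(F)F)[C@H]2C=C(Br)[C@@H]1O2`. At the transition state the reacting atoms form a ring of six atoms, in an exo arrangement with the enal s-trans and the boron syn.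

The geometry comes before the energy. For the contact at the carbon that carries the coordinated aldehyde group, the optimised saddle point has a C5-C2 distance of 2.66 Å at the transition state. The forecast of 2.78 Å for C5-C2 is 0.12 Å longer than the calculated value and counts as a hit. The other contact, at the methyl-bearing carbon, shows a C1-C9 distance of 1.87 Å. On that distance, the forecast of 2.12 Å for C1-C9 is 0.25 Å longer than the calculated value.

Next, what do the orbitals and the charge flow say about the two partners? In the calculation, the gap from the HOMO of partner A to the LUMO of partner B at B3LYP-D3(BJ)/def2-SVP, 3.3 eV, is smaller than the gap from the HOMO of partner B to the LUMO of partner A at B3LYP-D3(BJ)/def2-SVP, 8.6 eV. A word on definitions is needed here: the bond orders are of Wiberg's kind, in the IAO basis and the charges are IAO charges, at B3LYP-D3(BJ)/def2-SVP. At the saddle point partner A has given up 0.39 e of charge at the transition state.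

How high is the climb? The convention of the energies is this: barriers are counted from the complex of the two partners; unless something else is named they are given in electronic energy, in the gas phase, at ωB97M-V/def2-TZVP//B3LYP-D3(BJ)/def2-SVP. The calculation finds a barrier of 17.2 kcal/mol in electronic energy above the complex of the two partners at ωB97M-V/def2-TZVP//B3LYP-D3(BJ)/def2-SVP in the gas phase. Set against this value, the blind forecast of 12.5 kcal/mol for the barrier in electronic energy above the complex of the two partners at ωB97M-V/def2-TZVP//B3LYP-D3(BJ)/def2-SVP in the gas phase lies 4.7 kcal/mol under the calculated value. The step as a whole comes with a reaction energy of -4.0 kcal/mol in electronic energy between the minima at the two ends of the path at ωB97M-V/def2-TZVP//B3LYP-D3(BJ)/def2-SVP in the gas phase.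

There remains the place of the saddle point on the path, which is read from the bond orders. In the computed structure C5-C2 has covered 14% of the way to its product bond order at the transition state, while C1-C9 has covered 62% of the way to its product bond order. Over both contacts, the two forming bonds have made 38% of their change in bond order on average. As for the position, the blind forecast that the transition state would be early holds: the transition state is early.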